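I start with the drawing. The first molecule is `C[C:6]#[N+:5][CH2-:4]`. It has a methylene end at C4, N5 in the middle and C6 at the other end, and C6 carries a methyl group. The formal negative charge sits on C4 and the formal positive charge on N5. The second molecule is `COC(OC)/[CH:9]=[CH:3]/C`. Its double bond joins C9 and C3. C3 carries a methyl group. C9 carries a carbon with two methoxy groups on it. So the two ends of the double bond bear different groups, and the two ends of the first molecule differ as well.

That gives a fork. Two ends can meet two ends in two ways. Path 2 is `C[C:6]#[N+:5][CH2-:4].COC(OC)/[CH:9]=[CH:3]/C>>COC(OC)[C@@H:9]1[C:6](C)=[N:5][CH2:4][C@H:3]1C`. There C6-C9 forms and C4-C3 forms, and the product is `COC(OC)[C@@H]1C(C)=NC[C@H]1C`. Path 1 is `C[C:6]#[N+:5][CH2-:4].COC(OC)/[CH:9]=[CH:3]/C>>COC(OC)[C@@H:9]1[CH2:4][N:5]=[C:6](C)[C@H:3]1C`. There C6-C3 forms and C4-C9 forms, and the product is `COC(OC)[C@@H:9]1[CH2:4][N:5]=[C:6](C)[C@H:3]1C`. On both paths the bond between C9 and C3 drops to a single bond, and the triple bond between N5 and C6 drops to a double bond. Each product holds a five-membered ring with one nitrogen in it. On path 2 the carbon with the two methoxy groups ends up on the ring atom bonded to C6. On path 1 the methyl group from C3 does.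

For what comes, I fix my terms: charges are IAO charges and bond orders are Wiberg bond orders in the IAO basis, at B3LYP-D3(BJ)/def2-SVP. Now I put the questions. How far have the new bonds come at each transition state? Is one bond ahead of the other? How high is each barrier, and do the two paths differ?

I take path 2. The optimised structure has 2.42 Å for C6-C9 and 2.55 Å for C4-C3 at the transition state of path 2. I move to path 1. The calculation finds 2.41 Å for C6-C3 and 2.54 Å for C4-C9 at the transition state of path 1.

Now the energies. Unless something else is named, an energy here is an electronic energy at ωB97M-V/def2-TZVP on geometries from B3LYP-D3(BJ)/def2-SVP in the gas phase and a barrier is counted from the separated molecules. How high are the two barriers? Going from path 1 to path 2 lowers the barrier in electronic energy above the separated molecules at ωB97M-V/def2-TZVP//B3LYP-D3(BJ)/def2-SVP in the gas phase by 1.5 kcal/mol, from 6.6 kcal/mol to 5.1 kcal/mol. For the fork itself, path 2 is favoured over path 1, of the paths computed.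

What sets the two paths apart? I begin with the two products. The reaction energy in electronic energy between the separate, relaxed molecules of the two sides at ωB97M-V/def2-TZVP//B3LYP-D3(BJ)/def2-SVP in the gas phase on path 1, -80.4 kcal/mol, and that on path 2, -79.6 kcal/mol, are about the same.

Next I look inside each transition state. Which new bond is the shorter one on path 2? C4-C3 at the transition state of path 2, 2.55 Å, is longer than C6-C9, 2.42 Å. In terms of progress, C4-C3 and C6-C9 are about equally far along at the transition state of path 2. I ask the same on path 1. C4-C9 at the transition state of path 1, 2.54 Å, is longer than C6-C3, 2.41 Å. Here too I check the progress: C6-C3 and C4-C9 are about equally far along at the transition state of path 1. Where do the two saddle points stand along their paths? The transition state is early in both paths.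

Then the charges. Does C6 differ between the two structures? The charge on C6 at the transition state of path 2, 0.07 e, is more positive than that at the transition state of path 1, 0.04 e. And C4? The charge on C4 at the transition state of path 1, -0.25 e, is more positive than that at the transition state of path 2, -0.28 e. I turn to the carbons of the former double bond. They carry a charge of -0.19 e on C9 at the transition state of path 2 and a charge of -0.15 e on C3. In the rival structure they carry a charge of -0.21 e on C9 at the transition state of path 1 and a charge of -0.11 e on C3.

One last question: how do the two barriers stand at the level used for the geometries? The barrier in electronic energy above the separated molecules at B3LYP-D3(BJ)/def2-SVP in the gas phase on path 1, 3.2 kcal/mol, is higher than that on path 2, 1.5 kcal/mol.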